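`[CH2:4]=[CH:7][CH:8]=[CH2:5].FC(F)[CH:3]=[O:9]>>FC(F)[C@@H:3]1[CH2:4][CH:7]=[CH:8][CH2:5][O:9]1`

`CCS/[CH:4]=[CH:7]/[CH:8]=[CH2:5].FC(F)[CH:3]=[O:9]>>CCS[C@H:4]1[CH:7]=[CH:8][CH2:5][O:9][C@H:3]1C(F)F`

One class holds both reactions shown: taken from left to right as drawn, either one is a hetero-Diels-Alder reaction of a diene with a heterodienophile.

One hydrogen on C4 of the hydrogen member is replaced by an ethylthio group in the ethylthio member, and that is the one change between the two drawings. The left-hand side of the hydrogen member holds butadiene, its carbon chain running C4, C7, C8, C5, and an aldehyde with carbonyl carbon C3, oxygen O9 and a difluoromethyl group on C3. The left-hand side of the ethylthio member holds that aldehyde and a diene with sulfur attached to C4. The right-hand side of each reaction is one molecule, a six-membered ring of C3, C4, C7, C8, C5 and O9. Two bonds form in both reactions: C4-C3 and C5-O9 are new and close the ring. Three drawn double bonds are gone: C4-C7, C8-C5 and C3-O9 each drop to a single bond. C7-C8 rises to a double bond, the one double bond of the ring. In the ethylthio member the group sits on C4 on both sides, on an atom whose bonds change. On the left C4 is a doubly bonded chain end; on the right it is a ring carbon joined to C3 and C7, next to the carbon with the difluoromethyl group.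

Gas phase and electronic energy are common to the four reaction energies; for both members the reaction energy is taken between the separate, relaxed molecules of the two sides, right-hand side less left-hand side; which member has the lower, that is the more negative, reaction energy is said only for differences above 1.0 kcal/mol; the structures of reactants and products were optimised once, at B3LYP-D3(BJ)/def2-SVP, and both levels use them.

At B3LYP-D3(BJ)/def2-SVP, -33.9 kcal/mol is computed as the reaction energy of the hydrogen member, -31.8 kcal/mol as that of the ethylthio member; the difference comes to 2.1 kcal/mol, and the lower value belongs to the hydrogen member.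

At B3LYP-D3(BJ)/def2-TZVP the reaction energy of the hydrogen member is -26.4 kcal/mol and that of the ethylthio member -22.5 kcal/mol; the difference comes to 3.9 kcal/mol, and the lower value belongs to the hydrogen member.

The difference, the ethylthio member's reaction energy less the hydrogen member's, is itself a reaction energy: that of a formal exchange, the ethylthio member's reaction run forwards and the hydrogen member's run backwards.

Putting B3LYP-D3(BJ)/def2-TZVP in place of B3LYP-D3(BJ)/def2-SVP shifts the hydrogen member's reaction energy by +7.5 kcal/mol and the ethylthio member's by +9.3 kcal/mol; the difference was +2.1 kcal/mol and becomes +3.9 kcal/mol: a change of 1.8 kcal/mol.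

The count for this class covers 1,499 pairs built from 1,358 reactions: the median sizes are 7.2 kcal/mol for the shift of a reaction energy and 0.5 kcal/mol for the change of a difference; in eight pairs out of ten the change stays at 1.1 kcal/mol or less; a lower member can be named at B3LYP-D3(BJ)/def2-SVP in 1,075 pairs: at B3LYP-D3(BJ)/def2-TZVP the same member is lower in 990, the other in 3, and the call is too close in 82; this pair was itself counted for the class.

If a pair is a new one of this class, the difference at B3LYP-D3(BJ)/def2-SVP serves as the estimate at B3LYP-D3(BJ)/def2-TZVP, to within 1.1 kcal/mol eight times out of ten; in 990 of the 1,075 ranked pairs the lower member stays the same; one reaction energy alone shifts by 7.2 kcal/mol in the median, at least double the 0.5 kcal/mol of a difference; what is measured is the change of level, not the error of either level.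

This pair: a change of 1.8 kcal/mol in the difference, outside the 1.1 kcal/mol that covers eight pairs in ten; the ranking is the same both times: the hydrogen member lies lower at B3LYP-D3(BJ)/def2-SVP and at B3LYP-D3(BJ)/def2-TZVP.

How often such an estimate holds was counted on some computed cases of the class; for further cases it may hold less often.

With the geometries unchanged, a better level, ωB97M-V/def2-TZVP, gives reaction energies of -33.9 kcal/mol for the hydrogen member and -31.2 kcal/mol for the ethylthio member.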